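`C[Si](C)(C)[C@@H:1]([CH:6]=[CH2:4])[O:9][C:5](C)=[CH2:2]`

Which ring of atoms carries the bond changes? At the saddle point six reacting atoms form a ring with the shape of a boat, and it runs from C1 to O9, C5, C2, C4, C6 and back to C1. The reaction as drawn is `C[Si](C)(C)[C@@H:1]([CH:6]=[CH2:4])[O:9][C:5](C)=[CH2:2]>>C[Si](C)(C)/[CH:1]=[CH:6]/[CH2:4][CH2:2][C:5](C)=[O:9]`.

What do these atoms look like in the reactant? They form an open chain. C1 is a stereocentre and bears a hydrogen, a trimethylsilyl group, the oxygen O9 and a vinyl group made of C6 and C4. O9 links C1 to C5, and C5 bears a methyl group and a double bond to C2. The two ends of the chain, C2 and C4, are both methylene carbons.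

Which bonds form and break? One bond forms and one breaks. C2-C4 forms and joins the two methylene ends. O9-C1 breaks and cuts the link between C1 and the oxygen.

What becomes of the double bonds? Both carbon-carbon double bonds of the reactant are lost, and two new double bonds take their place. C2-C5 drops to a single bond, and C5-O9 rises to a double bond, which is the carbonyl group of a ketone. C6-C4 drops to a single bond, and C1-C6 rises to a double bond.

What does the product look like? It is again an open chain and an isomer of the reactant. C5 now bears the methyl group and the carbonyl oxygen O9. C2 and C4 are two methylene groups in a row, and they lead from C5 to C6. C1 keeps its hydrogen and its trimethylsilyl group, and the stereocentre of the reactant has given way to a carbon of the new alkene. The product is drawn with the silyl group and the ketone chain trans across C1-C6.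

No structure was relaxed in a solvent: each number there rests on single points at the gas-phase geometries and is set against the gas phase; energies are electronic, at B3LYP-D3(BJ)/def2-SVP, the barrier counted from the minimum at the reactant end of the path; 0.5 kcal/mol or less counts as about the same.

The calculation gives a barrier of 25.9 kcal/mol in the gas phase.

Acetonitrile lowers the barrier by 1.0 kcal/mol in the conductor-like model and lowers it by 0.6 kcal/mol in SMD.

Toluene lowers the barrier by 0.5 kcal/mol in the conductor-like model and lowers it by 0.3 kcal/mol in SMD: both count as about the same as in the gas phase.

Acetonitrile and toluene leave the barrier 0.5 kcal/mol apart, which counts as about the same, both in the conductor-like model.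

The charges are IAO charges.

The labelled atoms are, as drawn, the silyl-bearing carbon C1, the oxygen O9, the carbonyl-forming carbon C5, the methylene carbons C2 and C4, and the vinyl carbon C6; at them C2-C4 forms, O9-C1 breaks, C5-O9 and C1-C6 rise to double bonds, and C2-C5 and C6-C4 drop to single bonds.

Signs aside, the labelled atoms bear about as much charge at the transition state as at the reactant end of the path: within 0.10 e.

Of every 100 of the 8,461 steps computed alike whose labelled atoms bear about as much charge, signs aside, at the transition state, within 0.10 e, acetonitrile in the conductor-like model lowers the barrier in 54, leaves it about the same in 33 and raises it in 13: this step is one of the 54 with the lower barrier; in SMD acetonitrile lowers this step's barrier.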